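I start at the reactant end, with the two molecules as drawn. The step reads `C[C:5]#[N+:9][CH2-:7].C/[CH:6]=[CH:3]/CC#N>>C[C:5]1=[N:9][CH2:7][C@@H:6](C)[C@@H:3]1CC#N`. The step drawn here, read from left to right, is a 1,3-dipolar cycloaddition of a nitrile ylide to an alkene.

I take the left molecule first, `C[C:5]#[N+:9][CH2-:7]`. C5 carries a methyl group and a triple bond to N9. N9 bears the formal plus charge. C7 is a methylene end bonded to N9, and it bears the formal minus charge. So this is a chain of three atoms, with C5 and C7 at its ends and N9 in the middle. That much is settled.

Now the other molecule, `C/[CH:6]=[CH:3]/CC#N`. C6 and C3 share a double bond, drawn trans. C6 carries a methyl group. C3 carries a methylene arm, and the cyano group sits on that arm.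

Next, the right side. The drawn product holds a five-membered ring. Going round it, I meet C5, N9, C7, C6 and C3. Two bonds form: C5-C3 and C7-C6. I check the pairing. C5 joins C3, the carbon with the cyano arm. C7 joins C6, the carbon with the methyl group. C3-C6 drops to a single bond. C5 ends up with a double bond to N9, and the product as drawn carries no formal charge. The cyano group carries no label, and its bonds stay as drawn.

That is all the drawing gives me. I fix my footing for the numbers. What follows is electronic energy at B3LYP-D3(BJ)/def2-SVP in the gas phase, with each barrier counted from the complex of the two partners, wherever nothing else is named. The charges are IAO charges and the bond orders are of Wiberg's kind, in the IAO basis.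

I watch two pairs of atoms now: C5 with C3, and C7 with C6. In the calculation, 24% of the way along the stretch of the path in which the bonds change, the electronic energy at B3LYP-D3(BJ)/def2-SVP in the gas phase lies 7.6 kcal/mol above the complex of the two partners; C5-C3 measures 2.59 Å (bond order 0.11), C7-C6 measures 2.68 Å (0.11).

Where does the transition state lie? 40% of the stretch of the path in which the bonds change lies before the transition state.

How high does it stand? The step has a barrier of 9.4 kcal/mol above the complex of the two partners, in electronic energy at B3LYP-D3(BJ)/def2-SVP in the gas phase. Beside that stands a barrier of 11.3 kcal/mol above the complex of the two partners, in electronic energy at ωB97M-V/def2-TZVP//B3LYP-D3(BJ)/def2-SVP in the gas phase.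

How far have the forming bonds come at that point? At the transition state the two forming bonds stand, on average, at 25% of their change in bond order; under 40% counts as early and over 60% as late, so it is early; the per cent of the stretch measures something else, the place on the way.

I note the shape and move on. The path has a single stage.

Now I read C5-C3 and C7-C6 again: 98% of the way along the stretch of the path in which the bonds change, the electronic energy at B3LYP-D3(BJ)/def2-SVP in the gas phase lies 46.6 kcal/mol below the complex of the two partners; C5-C3 measures 1.77 Å (bond order 0.89), C7-C6 measures 1.64 Å (0.94).

The point at 98% of that stretch is not the path's end: its energy stands 17.1 kcal/mol above the minimum at the product end of the path. The step has a reaction energy that comes to -63.7 kcal/mol between the minima at the two ends of the path, in electronic energy at B3LYP-D3(BJ)/def2-SVP in the gas phase. For steps of this kind the more reliable ωB97M-V/def2-TZVP puts the reaction energy about 8 kcal/mol lower than B3LYP-D3(BJ)/def2-SVP does, which would make it about -72 kcal/mol for this step.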